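In `C1CC1[N+:2](=[CH2:4])[O-:5].C1CC[C:1](=[S:6])CC1>>C1CC[C:1]2(CC1)[O:5][N:2](C1CC1)[CH2:4][S:6]2`, a cyclopropyl group sits on N2, the nitrogen that also bears C4 and O5, while C1 is a member of a six-membered carbon ring and carries S6. As drawn, from left to right, this step is a 1,3-dipolar cycloaddition of a nitrone to a thiocarbonyl group. Partner A is `[CH2:4]=[N+:2]([O-:5])C1CC1`, which bears N2, C4 and O5, and partner B is `[S:6]=[C:1]1CCCCC1`, which bears C1 and S6. C4 is a methylene end with two hydrogens, N2 bears a formal positive charge and O5 a formal negative one. Two new bonds close a ring of five atoms: C4-S6 forms and O5-C1 forms. The drawn double bonds C4-N2 and S6-C1 each drop to a single bond. Several questions are open. How long are the new bonds at the transition state, and how far has the change gone there? Which partner gives electrons? What does it cost to bend each partner into shape, and how high is the barrier?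

The charges are IAO charges and the bond orders are of Wiberg's kind, in the IAO basis, at B3LYP-D3(BJ)/def2-SVP. The optimised transition state, in which the reacting atoms form a ring of five atoms, has C4-S6 at 2.54 Å and O5-C1 at 2.04 Å at the transition state. The product end offers the comparison, with C4-S6 measuring 1.87 Å at the product end of the path and O5-C1 measuring 1.46 Å. As for the new bonds, the bond order of C4-S6 at the transition state, 0.32, and that of O5-C1, 0.37, are about the same. The bonds already present in the partners show a C4-N2 bond order of 1.47 at the transition state, an S6-C1 bond order of 1.44 and an N2-O5 bond order of 1.17. Taking stock of position along the path, the two forming bonds have made 34% of their change in bond order on average, and this is an early transition state. The direction of electron flow comes from the charge on each partner: partner A has given up 0.09 e of charge at the transition state, and partner B has taken up 0.09 e of charge at the transition state.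

For the energies, what follows is free energy (low modes after Grimme, 1 M) at ωB97M-V/def2-TZVP on geometries from B3LYP-D3(BJ)/def2-SVP in the gas phase, with each barrier counted from the complex of the two partners, wherever nothing else is named. Which pairing of frontier orbitals has the narrower gap? The gap from the HOMO of partner B to the LUMO of partner A at B3LYP-D3(BJ)/def2-SVP, 4.9 eV, is larger than the gap from the HOMO of partner A to the LUMO of partner B at B3LYP-D3(BJ)/def2-SVP, 4.3 eV. Now the cost of bending the partners: the electronic distortion energy of partner B at B3LYP-D3(BJ)/def2-SVP in the gas phase, 9.5 kcal/mol, is smaller than that of partner A, 12.1 kcal/mol. Against that cost stands an electronic interaction energy of -27.0 kcal/mol between the two distorted partners at the transition state at B3LYP-D3(BJ)/def2-SVP in the gas phase. How high is the barrier? The calculation gives a barrier of 6.6 kcal/mol at ωB97M-V/def2-TZVP//B3LYP-D3(BJ)/def2-SVP in the gas phase, in free energy (low modes after Grimme, 1 M), above the complex of the two partners. Where does the step end? Its balance is a -19.8 kcal/mol reaction energy at ωB97M-V/def2-TZVP//B3LYP-D3(BJ)/def2-SVP in the gas phase, in free energy (low modes after Grimme, 1 M), between the minima at the two ends of the path.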